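`CN(C)[C:8]([O:3][CH2:9][C:5](C1CC1)=[CH2:1])=[S:4]`

A dimethylamino group on C8 and a cyclopropyl group on C5 sit on reacting atoms in `CN(C)[C:8]([O:3][CH2:9][C:5](C1CC1)=[CH2:1])=[S:4]>>CN(C)[C:8](=[O:3])[S:4][CH2:1][C:5](C1CC1)=[CH2:9]`. As drawn, from left to right, this step is a concerted [3,3] rearrangement of an O-allylic thiono compound to the S-allylic thiolo compound. In the reactant, C8 holds the nitrogen of that amino group, a double bond to S4 and a single bond to O3. O3 is joined through the methylene carbon C9 to C5, and C5 bears, besides the ring of three carbons, a double bond to the terminal methylene carbon C1. Read along the chain S4, C8, O3, C9, C5, C1, the sulfur and the terminal methylene stand at its two ends, and O3-C9 lies at its middle. O3-C9 breaks, and S4-C1 forms. C8-O3 rises to a double bond, S4-C8 drops to a single bond, C9-C5 rises to a double bond, and C5-C1 drops to a single bond. The product, `[CH2:9]=[C:5]([CH2:1][S:4][C:8](=[O:3])N(C)C)C1CC1`, has O3 as a carbonyl oxygen on C8, S4 bonded to C8 and C1, and C9 as its new terminal methylene on C5. Electronic energies in the gas phase, barriers from the reactant at its lowest located minimum; both levels on geometries from B3LYP-D3(BJ)/def2-SVP. The barrier of this step: 26.6 kcal/mol at B3LYP-D3(BJ)/def2-SVP; 32.4 kcal/mol at ωB97M-V/def2-TZVP; the move, +5.8 kcal/mol. The 201 steps of its class computed alike show +5.1 kcal/mol in the median for that change, eight of ten between +4.1 kcal/mol and +5.8 kcal/mol: this step lies at the upper edge of that span. What to allow for on a next step of this class computed alike: 1.0 kcal/mol around the barrier at B3LYP-D3(BJ)/def2-SVP with the class's median added, as in eight of ten or more of these steps. Left as it stands, this step's 26.6 kcal/mol at B3LYP-D3(BJ)/def2-SVP lies 5.8 kcal/mol from its barrier at ωB97M-V/def2-TZVP; with the median added the sum reads 31.7 kcal/mol and misses by 0.7 kcal/mol: within the allowance. This step is one of the 201 steps counted.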